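`c1coc(-c2cc[n:4][c:3]([N:1]=[N+:6]=[N-:5])c2)c1`

The bond that has to be made is N4-N5, while C3-N1, N1-N6 and N6-N5 remain in place and carry the other changes in `c1coc(-c2cc[n:4][c:3]([N:1]=[N+:6]=[N-:5])c2)c1>>c1coc(-c2cc[n:4]3[n:5][n:6][n:1][c:3]3c2)c1`. As drawn, from left to right, this step is an azide-tetrazole ring closure.

The reactant is a pyridine that carries two groups. Its ring nitrogen is N4, and the neighbouring ring carbon, C3, bears an azide group through N1. The azide is a chain of three nitrogens: N1 on the ring carbon, the central N6 with a formal positive charge, and the terminal N5 with a formal negative charge. The pyridine carbon opposite N4 bears a furan ring, attached through a furan carbon next to the oxygen. The furan ring carries no labels, and none of the listed bond changes touches it. C3 stands between N4 and N1, so N4, C3, N1, N6 and N5 make an open sequence of five atoms, with the ring nitrogen at one end and the free end of the azide at the other. Joining these two ends closes a ring.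

In the product, the new N4-N5 bond completes a five-membered ring of one carbon and four nitrogens, fused to the six-membered pyridine ring through the shared atoms C3 and N4. N4 now bears three ring bonds, and C3-N1 gains double-bond character inside the new ring. The product is drawn as a neutral structure with no formal charges. The furan ring stays on its pyridine carbon.

Gas phase, electronic energies, barriers from the reactant at its lowest located minimum; the geometries come from B3LYP-D3(BJ)/def2-SVP. At B3LYP-D3(BJ)/def2-SVP this step's barrier is 20.5 kcal/mol, at ωB97M-V/def2-TZVP 20.1 kcal/mol: a move by -0.4 kcal/mol. Over 355 steps of the class, computed alike, that change has a median of -0.4 kcal/mol; its middle eight tenths run from -1.0 kcal/mol to +0.8 kcal/mol: this step lies inside that span. The class's median move, -0.4 kcal/mol, is small: what counts on a next step of this class computed alike is the allowance: the barrier at B3LYP-D3(BJ)/def2-SVP with the median added came within 1.2 kcal/mol of the barrier at ωB97M-V/def2-TZVP in eight of ten or more of these steps. Held against this step: the sum, 20.1 kcal/mol, lies 0.0 kcal/mol from the barrier at ωB97M-V/def2-TZVP, 20.1 kcal/mol: inside the allowance.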